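`CC(C)[C@@]1(C)C[C@@:8]2(C)[N:4]=[N:2][C@@H:9]1[N:6]=[N:5]2`

Two bonds have to break, C8-N5 and N6-C9, in `CC(C)[C@@]1(C)C[C@@:8]2(C)[N:4]=[N:2][C@@H:9]1[N:6]=[N:5]2>>CC(C)[C@@]1(C)C[C:8](C)=[N:4][N:2]=[CH:9]1.[N:6]#[N:5]`. No bond forms between atoms that start apart. I read the reactant next. C8 and C9 are the bridgeheads. One bridge runs through N4 and N2, another through N5 and N6, the third through a methylene carbon and a quaternary carbon. C8 carries a methyl group and C9 carries one hydrogen. The quaternary carbon, bonded to C9, carries a methyl group and an isopropyl group. Now some neighbouring bonds. C8-N4 rises to a double bond. C9-N2 rises to a double bond. N2-N4 drops to a single bond. N5-N6 rises to a triple bond. N5 and N6 leave as `N#N`. What stays behind is `CC1=NN=C[C@@](C)(C(C)C)C1`, a six-membered ring.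

As drawn, from left to right, this step is a retro-Diels-Alder loss of dinitrogen from the bicyclic adduct of an azine and an alkene.

Three questions stand open. How high does the saddle point stand above the reactant? How does that height move when I keep the geometries and change the level? Where does the step end? Before any number, one convention: what follows is electronic energy at ωB97M-V/def2-TZVP on geometries from B3LYP-D3(BJ)/def2-SVP in the gas phase wherever nothing else is named, with each barrier counted from the reactant at its lowest located minimum. The saddle point carries a 13.6 kcal/mol barrier in electronic energy above the reactant at its lowest located minimum at ωB97M-V/def2-TZVP//B3LYP-D3(BJ)/def2-SVP in the gas phase. That is one quotable number. I line up the others beside it. With the saddle point and the minima on both sides kept as optimised at B3LYP-D3(BJ)/def2-SVP, the barrier in electronic energy above the reactant at its lowest located minimum in the gas phase comes to 10.5 kcal/mol at B3LYP-D3(BJ)/def2-SVP, 13.0 kcal/mol at M06-2X/6-31G(d), 13.3 kcal/mol at PBE0-D3(BJ)/def2-TZVP, 14.1 kcal/mol at ωB97X-D/def2-TZVP and 13.6 kcal/mol at ωB97M-V/def2-TZVP.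

I go through them one at a time. Set against B3LYP-D3(BJ)/def2-SVP, M06-2X/6-31G(d)//B3LYP-D3(BJ)/def2-SVP raises the barrier, counted from the reactant at its lowest located minimum, by 2.5 kcal/mol, both in electronic energy in the gas phase. Next comes the second of the three shifts. Set against B3LYP-D3(BJ)/def2-SVP, PBE0-D3(BJ)/def2-TZVP//B3LYP-D3(BJ)/def2-SVP raises the barrier, counted from the reactant at its lowest located minimum, by 2.8 kcal/mol, both in electronic energy in the gas phase. I take the third one as well. Set against B3LYP-D3(BJ)/def2-SVP, ωB97X-D/def2-TZVP//B3LYP-D3(BJ)/def2-SVP raises the barrier, counted from the reactant at its lowest located minimum, by 3.6 kcal/mol, both in electronic energy in the gas phase.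

That leaves where the step leads. I turn to the two ends of the path. The path shows a reaction energy of -36.3 kcal/mol in electronic energy between the minima at the two ends of the path at B3LYP-D3(BJ)/def2-SVP in the gas phase. The path also shows a reaction energy of -39.0 kcal/mol in electronic energy between the minima at the two ends of the path at ωB97M-V/def2-TZVP//B3LYP-D3(BJ)/def2-SVP in the gas phase.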